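`C[c:5]1[n:9][n:8][n:4](C(F)(F)F)[n:1]1`

A methyl group sits on C5 and a trifluoromethyl group sits on N4. Both groups stand on a five-membered ring, `C[c:5]1[n:9][n:8][n:4](C(F)(F)F)[n:1]1`. N1 lies between the two substituted atoms, N8 is joined to N4, and N9 is joined to C5. Trust nothing beyond that drawing yet. The step to test is `C[c:5]1[n:9][n:8][n:4](C(F)(F)F)[n:1]1>>C[C:5]#[N+:1][N-:4]C(F)(F)F.[N:9]#[N:8]`.

The step drawn here, read from left to right, is a loss of dinitrogen from a 2,5-disubstituted tetrazole to a nitrile imine.

Two bonds break, C5-N9 and N4-N8. N9 and N8 leave as dinitrogen, and C5, N1 and N4 remain in the other fragment. The drawn products carry triple bonds at C5-N1 and N8-N9.

What would one expect from this drawing alone? The forecaster reasoned that two ring bonds would have to stretch before the new triple bonds repaid the cost. It reasoned that the trifluoromethyl group on N4 should accommodate the developing negative charge and lower the barrier somewhat. It thought the methyl group on C5 should mildly support the new carbon-nitrogen triple bond. The forecaster mistakenly judged the carbon-nitrogen ring bond to be weaker than N4-N8, which is in fact the weaker of the two. It concluded that C5-N9 should lengthen first and that N4-N8 should follow. It assumed the products would lie above the reactant in electronic energy, so the transition state should resemble them and lie late. It pictured both bonds cleaving through one transition state, and it concluded that the path would run in one stage.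

Now the calculation has to answer. The level is B3LYP-D3(BJ)/def2-SVP in the gas phase and the energies are given in electronic energy, unless something else is named; a barrier is counted from the minimum at the reactant end of the path. The bond orders are of Wiberg's kind, in the IAO basis.

Take C5-N9 and N4-N8 on the way up: how far have they come?
At 49% of the stretch of the path in which the bonds change the electronic energy at B3LYP-D3(BJ)/def2-SVP in the gas phase is 28.4 kcal/mol above the minimum at the reactant end of the path, with C5-N9 at 1.53 Å (bond order 0.88), N4-N8 at 2.10 Å (0.45).

Does one of these two bonds really move first?
The blind forecast that C5-N9 would change before N4-N8 along the path does not hold: along the path C5-N9 lags behind N4-N8. N4-N8 is half changed at 33% of the stretch of the path in which the bonds change, and C5-N9 is half changed at 57% of that stretch.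

And the transition state: where exactly does it stand on the path?
The transition state lies at 61% of that stretch. The blind forecast that the transition state would be late holds: judged by how far the bond changes have come, the transition state is late.

How high does it stand, and can one number be trusted alone?
The calculation gives a 31.4 kcal/mol barrier in electronic energy above the minimum at the reactant end of the path at B3LYP-D3(BJ)/def2-SVP in the gas phase. Beside that stands a 36.8 kcal/mol barrier in electronic energy above the minimum at the reactant end of the path at ωB97M-V/def2-TZVP//B3LYP-D3(BJ)/def2-SVP in the gas phase. As to the height, the blind forecast of 38.0 kcal/mol for the barrier in electronic energy above the minimum at the reactant end of the path at B3LYP-D3(BJ)/def2-SVP in the gas phase lies 6.6 kcal/mol over the calculated value.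

Past the barrier, what is left of C5-N9 and N4-N8?
At 99% of the stretch of the path in which the bonds change the electronic energy at B3LYP-D3(BJ)/def2-SVP in the gas phase is 17.3 kcal/mol above the minimum at the reactant end of the path, with C5-N9 at 2.39 Å (bond order 0.07), N4-N8 at 2.46 Å (0.07). The point at 99% of that stretch is not the path's end: its energy stands 9.9 kcal/mol above the minimum at the product end of the path. The calculation finds a 7.4 kcal/mol reaction energy in electronic energy between the minima at the two ends of the path at B3LYP-D3(BJ)/def2-SVP in the gas phase.

And how many stages does the path have?
The blind forecast that the path would run in one stage holds: the path has a single stage.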